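As drawn in `[BH3-:7][NH3+:6].COC[C:2](C1CCC1)=[O:9]>>[BH2:7][NH2:6].COC[C@H:2](C1CCC1)[OH:9]`, the carbonyl carbon C2 carries a methoxymethyl group and a cyclobutyl ring, and its oxygen O9 has no other partner. In the other molecule, boron B7 bears three hydrogens, H7 among them, and a formal negative charge, while nitrogen N6 bears three hydrogens, H6 among them, and a formal positive charge. The step drawn here, read from left to right, is a transfer of two hydrogens from an amine borane to a carbonyl group. On the left stand the amine borane, with B7 bonded directly to N6, and a ketone in which a methylene carbon separates C2 from an ether oxygen. On the right stand two neutral molecules. One is `[BH2:7][NH2:6]`, in which B7 and N6 each retain two hydrogens and neither atom carries a formal charge. The other is the alcohol `COC[C@@H:2]([OH:9])C1CCC1`, drawn as a single stereoisomer. H6 passes from N6 to O9: H6-N6 breaks and H6-O9 forms. H7 passes from B7 to C2: B7-H7 breaks and H7-C2 forms. C2-O9 drops to a single bond. C2 now carries four different groups: the former H7, the hydroxyl group, the methoxymethyl group and the cyclobutyl ring. The energies are electronic, in the gas phase; the geometries come from B3LYP-D3(BJ)/def2-SVP and stay the same at both levels; each reaction energy is taken between the separate, relaxed molecules of the two sides. For this step the calculation gives a reaction energy of -24.8 kcal/mol at M06-2X/def2-TZVP and of -22.4 kcal/mol at ωB97M-V/def2-TZVP, a shift of +2.4 kcal/mol. Within the class, over 296 counted steps, the same change of level shifts the reaction energy by +2.3 kcal/mol in the median, by +2.0 kcal/mol to +2.7 kcal/mol in eight of ten; among those counted, this step lies inside that span. For a further step in this class, its reaction energy at M06-2X/def2-TZVP plus 2.3 kcal/mol stands for the one at ωB97M-V/def2-TZVP, give or take 0.4 kcal/mol, that span's farthest reach from its median; it is the shift's spread that the margin measures: how near either level comes to the true value is another matter. On this step: -24.8 kcal/mol plus 2.3 kcal/mol gives -22.5 kcal/mol; the calculation at ωB97M-V/def2-TZVP has -22.4 kcal/mol; the two values lie 0.1 kcal/mol apart, inside the margin.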